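What can be read before any number is trusted? The alkene `[CH2:5]=[C:4](C)C(F)F` carries a methyl group and a difluoromethyl group on C4, while C5 is a plain methylene end. The peroxyacid `[O:1]=[C:10]([O:6][OH:2])c1cccc([N+](=O)[O-])c1` ends in O2, which bears H2, and O6 links O2 to the carbonyl carbon C10, with O1 as the carbonyl oxygen. The reaction as drawn is `C[C:4](C(F)F)=[CH2:5].O=[N+]([O-])c1cccc([C:10](=[O:1])[O:6][OH:2])c1>>C[C@:4]1(C(F)F)[CH2:5][O:2]1.O=[N+]([O-])c1cccc([C:10]([OH:1])=[O:6])c1`. C5-O2, C4-O2 and H2-O1 form, while O2-H2 and O2-O6 break. The comparison member swaps the difluoromethyl group for a methyl group, giving `[CH2:5]=[C:4](C)C`, and keeps the same peroxyacid. The varied group stands directly on C4, an atom that gains a bond.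

What should that swap do to the barrier? The forecaster reasoned that O2 would attack the double bond as an electrophile. It reasoned that the two fluorines would draw electron density away from C4 and the double bond. It expected a poorer nucleophile and less support for positive character at C4 in the transition state. The forecaster thought this effect would be weakened by its distance from the double bond. The forecaster expected the methyl member to have the lower barrier and guessed a size for the gap.

Barriers are counted from the separated molecules; unless something else is named they are given in electronic energy, in the gas phase, at ωB97M-V/def2-TZVP//B3LYP-D3(BJ)/def2-SVP. On the direction of the effect, the blind forecast that the methyl member would have the lower barrier holds: the barrier in electronic energy above the separated molecules at ωB97M-V/def2-TZVP//B3LYP-D3(BJ)/def2-SVP in the gas phase for the difluoromethyl member, 22.9 kcal/mol, is higher than that for the methyl member, 18.3 kcal/mol. In the calculation, the barrier in electronic energy above the separated molecules at ωB97M-V/def2-TZVP//B3LYP-D3(BJ)/def2-SVP in the gas phase of the difluoromethyl member lies 4.6 kcal/mol above that of the methyl member. The blind forecast of 3.0 kcal/mol for the gap by which the methyl member would lie below the other, both barriers taken in electronic energy above the separated molecules at ωB97M-V/def2-TZVP//B3LYP-D3(BJ)/def2-SVP in the gas phase, came out 1.6 kcal/mol too small, which counts as a hit.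

Do the transition states differ, and where? Any talk of how far a bond has come needs a definition: the bond orders are of Wiberg's kind, in the IAO basis, at B3LYP-D3(BJ)/def2-SVP. The varied group stands on C4. The bond to examine now is C4-O2. C4-O2 at the transition state of the methyl member, 2.18 Å, is longer than that bond at the transition state of the difluoromethyl member, 2.08 Å. Does its bond order tell the same story? The share of its change in bond order that C4-O2 has made at the transition state of the methyl member, 24%, is smaller than that at the transition state of the difluoromethyl member, 31%.

How evenly does O2 reach its two carbons in each member? C4-O2 at the transition state of the methyl member, 2.18 Å, is longer than C5-O2, 2.09 Å. C5-O2 at the transition state of the difluoromethyl member, 2.07 Å, and C4-O2, 2.08 Å, are about the same, and at the transition state of the difluoromethyl member, C5-O2 and C4-O2 are about equally far along.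

What of H2, on its way from O2 to O1? H2-O1 at the transition state of the difluoromethyl member, 1.60 Å, is shorter than that bond at the transition state of the methyl member, 1.67 Å. Set against the breaking O2-O6, at the transition state of the methyl member, H2-O1 is less advanced than O2-O6, and at the transition state of the difluoromethyl member, O2-O6 is further along than H2-O1.

Which of the remaining measures separate the two members? The two members are about the same in the C5-O2 distance, the O2-H2 distance, the O2-O6 distance, the share of its change in bond order that C5-O2 has made, the share of its change in bond order that H2-O1 has made, the share of its change in bond order that O2-H2 has made and the share of its change in bond order that O2-O6 has made, all at the transition state. And where on the path do the two saddle points stand? The transition state is early in both members.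

Where does the step end? The reaction energy in electronic energy between the separate, relaxed molecules of the two sides at ωB97M-V/def2-TZVP//B3LYP-D3(BJ)/def2-SVP in the gas phase for the methyl member, -52.7 kcal/mol, and that for the difluoromethyl member, -51.9 kcal/mol, are about the same.

Does the C4-O2 distance at the transition state go along with the barrier here?

In this pair the lower barrier in electronic energy above the separated molecules at ωB97M-V/def2-TZVP//B3LYP-D3(BJ)/def2-SVP in the gas phase goes with the longer C4-O2 distance at the transition state.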